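Read off the structures as drawn, `C/[C:9](N)=[C:5](\O)[C:7](=[O:3])[CH:1](C)O>>C[C:9](N)([C:5](O)=[C:7]=[O:3])[CH:1](C)O` has an amino group and a methyl group on C9, a hydroxyl group on C5, the carbonyl oxygen O3 on C7, and a hydroxyl group, a methyl group and one hydrogen on C1. What is called its class here: steps of two public data sets, computed anew, whose bonds form, break and change in order between the same elements and in the same pattern as this one's. The reactant, `C/[C:9](N)=[C:5](\O)[C:7](=[O:3])[CH:1](C)O`, is an open chain in which C9 and C5 share a carbon-carbon double bond, C5 is joined to the carbonyl carbon C7, and C7 is joined to C1. C1 is the one saturated carbon of that four-carbon backbone, and it is the atom that changes partners. The C1-C7 bond breaks and the C1-C9 bond forms in the same step, so the carbon bearing the hydroxyl group passes, with its methyl group and its hydrogen, from C7 to C9, two bonds along the chain. The C5-C9 bond drops to a single bond, and the C7-C5 bond rises to a double bond. C7-O3 is drawn as a double bond on both sides. No hydrogen changes its place, and the two species are isomers. At the saddle point, the four atoms C1, C7, C5 and C9 form a ring, and O3 stands outside it. The product, `C[CH:1](O)[C:9](C)(N)[C:5](O)=[C:7]=[O:3]`, has a new carbon-carbon double bond between C5 and C7 that runs straight on into the carbon-oxygen double bond, so C7 now bears only C5 and O3. C9, joined to C1 by the new bond, now bears four groups and no hydrogen: the amino group, the methyl group, C1 and C5.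

Counted from the minimum at the reactant end of the path: electronic energies, gas phase, geometries from B3LYP-D3(BJ)/def2-SVP throughout. The barrier of this step: 82.7 kcal/mol at M06-2X/def2-TZVP; 82.5 kcal/mol at ωB97M-V/def2-TZVP; the move, -0.2 kcal/mol. Among the 808 steps of its class computed alike the median move is +0.4 kcal/mol; between -1.1 kcal/mol and +2.2 kcal/mol lie eight of ten: this step lies inside that span. Between M06-2X/def2-TZVP and ωB97M-V/def2-TZVP the class's median move is small, +0.4 kcal/mol: on a next step of this class computed alike it is the allowance that counts: 1.8 kcal/mol around the barrier at M06-2X/def2-TZVP with the median added, as in eight of ten or more of these steps. On this step itself 82.7 kcal/mol with the median added gives 83.1 kcal/mol, 0.6 kcal/mol from the 82.5 kcal/mol at ωB97M-V/def2-TZVP: within that allowance; with nothing added the two barriers lie 0.2 kcal/mol apart; this step is one of the 808 steps counted.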